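Look at the left side of `C[C:8](=O)[O:1]/[C:2](C)=[N:3]/C1CCCC1>>C[C:8](=O)[N:3](C1CCCC1)[C:2](C)=[O:1]` and the groups can be placed at once. C2 carries a methyl group, and it is joined to O1 by a single bond and to N3 by a double bond. N3 carries a cyclopentyl group, a saturated ring of five carbons, and has no hydrogen on it. O1 is the link to C8, and C8 is the carbon of an acetyl group: it bears a methyl group and a carbonyl oxygen. As drawn, from left to right, this step is a Mumm rearrangement.

Read from the acetyl end, the reacting atoms of `C[C:8](=O)[O:1]/[C:2](C)=[N:3]/C1CCCC1` form a chain in the sequence C8, O1, C2, N3, with the cyclopentyl group on the end atom of that chain. N3 and C8 are not bonded in this molecule; O1 and C2 stand between them. One bond forms and one breaks: N3-C8 forms and O1-C8 breaks, and the acetyl group leaves O1 and ends up on N3. The two bonds at C2 change as well: C2-O1 rises to a double bond and C2-N3 drops to a single bond. The methyl group on C2, the methyl group and carbonyl oxygen on C8, and the cyclopentyl group on N3 stay attached where they were. The two molecules are isomers: no atom enters or leaves. What is new in `C[C:8](=O)[N:3](C1CCCC1)[C:2](C)=[O:1]` is the N3-C8 bond and a carbonyl group at C2: N3 now bears the cyclopentyl group and two acetyl groups, and O1 is bound to C2 alone.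

Gas phase, electronic energies, barriers from the reactant at its lowest located minimum; the geometries come from B3LYP-D3(BJ)/def2-SVP. +0.8 kcal/mol: by so much this step's barrier moves from B3LYP-D3(BJ)/def2-SVP, 16.5 kcal/mol, to B3LYP-D3(BJ)/def2-TZVP, 17.3 kcal/mol. Over 110 steps of the class, computed alike, that change has a median of -0.1 kcal/mol; its middle eight tenths run from -0.6 kcal/mol to +0.5 kcal/mol: this step lies over the upper end of that span. The class's median move, -0.1 kcal/mol, is small: what counts on a next step of this class computed alike is the allowance: the barrier at B3LYP-D3(BJ)/def2-SVP with the median added came within 0.6 kcal/mol of the barrier at B3LYP-D3(BJ)/def2-TZVP in eight of ten or more of these steps. For this step the sum is 16.4 kcal/mol and the barrier at B3LYP-D3(BJ)/def2-TZVP 17.3 kcal/mol: 0.9 kcal/mol apart, outside the allowance; with nothing added the two barriers lie 0.8 kcal/mol apart; this step is itself among the 110 steps counted.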